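In the azide `COC(=O)C[N:2]=[N+:8]=[N-:9]`, N2 is bonded to a methylene group that carries the ester group, and N9 is the terminal nitrogen. In the alkyne `FC(F)(F)OC[C:4]#[CH:3]`, C3 is the terminal carbon with its hydrogen, and C4 bears a methylene group that carries the trifluoromethoxy group. The step as drawn is `COC(=O)C[N:2]=[N+:8]=[N-:9].FC(F)(F)OC[C:4]#[CH:3]>>COC(=O)C[n:2]1[n:8][n:9][c:4](COC(F)(F)F)[cH:3]1`. As drawn, from left to right, this step is a 1,3-dipolar cycloaddition of an azide to an alkyne. Two bonds form, N2-C3 and N9-C4. The new ring of the product holds N2, N8, N9, C4 and C3.

The forecaster reasoned that the ester group would act on the azide only by induction across one carbon. It reasoned that the trifluoromethoxy group would act on the alkyne in the same way. It judged that neither effect would be large. The forecaster thought the barrier would lie close to that of a plain alkyl azide with a simple alkyne. It argued that bending the linear azide and alkyne toward the ring geometry would be the main cost. For the reaction energy, the forecaster reasoned that one carbon-carbon pi bond and one nitrogen-nitrogen pi bond would be traded for two new sigma bonds. It expected the new ring to add stabilisation of its own. It thought the whole trade would be strongly downhill.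

How high, then, does this one saddle point stand, and in which kind of energy? Unless something else is named, an energy here is an electronic energy at ωB97M-V/def2-TZVP on geometries from B3LYP-D3(BJ)/def2-SVP in the gas phase and a barrier is counted from the separated molecules. The climb from the two reactants comes to a barrier of 16.9 kcal/mol above the separated molecules, in electronic energy at ωB97M-V/def2-TZVP//B3LYP-D3(BJ)/def2-SVP in the gas phase. For the height of the barrier, the blind forecast of 25.0 kcal/mol for the barrier in electronic energy above the separated molecules at ωB97M-V/def2-TZVP//B3LYP-D3(BJ)/def2-SVP in the gas phase came out 8.1 kcal/mol too high.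

Zero-point energy is the first correction, and with it the calculation has a barrier of 17.4 kcal/mol above the separated molecules, in electronic energy with zero-point energy at ωB97M-V/def2-TZVP//B3LYP-D3(BJ)/def2-SVP in the gas phase. The enthalpy of activation is the difference in enthalpy between the saddle point and the separated molecules, and it takes in the zero-point and thermal energy of both. That quantity appears as a barrier of 17.2 kcal/mol above the separated molecules, in enthalpy at ωB97M-V/def2-TZVP//B3LYP-D3(BJ)/def2-SVP in the gas phase.

Free energy comes next, with a barrier of 29.3 kcal/mol above the separated molecules, in free energy (harmonic, 1 atm) at ωB97M-V/def2-TZVP//B3LYP-D3(BJ)/def2-SVP in the gas phase. Grimme's treatment of the low modes brings a barrier of 30.8 kcal/mol above the separated molecules, in free energy (low modes after Grimme, 1 atm) at ωB97M-V/def2-TZVP//B3LYP-D3(BJ)/def2-SVP in the gas phase. The standard state is the last choice in this series. Grimme's treatment there has a barrier of 28.9 kcal/mol above the separated molecules, in free energy (low modes after Grimme, 1 M) at ωB97M-V/def2-TZVP//B3LYP-D3(BJ)/def2-SVP in the gas phase.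

Now keep the geometries in place while the functional and the basis set are exchanged. Level after level on the same structures (the saddle point and the minima on both sides, from B3LYP-D3(BJ)/def2-SVP), the barrier in electronic energy above the separated molecules in the gas phase reads 11.3 kcal/mol at B3LYP-D3(BJ)/def2-SVP, 10.5 kcal/mol at B3LYP-D3(BJ)/6-31G(d), 14.2 kcal/mol at PBE0-D3(BJ)/def2-TZVP, 16.7 kcal/mol at ωB97X-D/6-311+G(d,p) and 16.9 kcal/mol at ωB97M-V/def2-TZVP.

Beyond the saddle point the path runs on to the product. The step shows a reaction energy that comes to -71.7 kcal/mol between the minima at the two ends of the path, in electronic energy at ωB97M-V/def2-TZVP//B3LYP-D3(BJ)/def2-SVP in the gas phase. Its two sides show a reaction energy that comes to -77.7 kcal/mol between the separate, relaxed molecules of the two sides, in electronic energy at ωB97M-V/def2-TZVP//B3LYP-D3(BJ)/def2-SVP in the gas phase. The blind forecast of -66.0 kcal/mol for the reaction energy in electronic energy between the separate, relaxed molecules of the two sides at ωB97M-V/def2-TZVP//B3LYP-D3(BJ)/def2-SVP in the gas phase came out 11.7 kcal/mol too high.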